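In `CO[c:5]1o[cH:2][cH:6][cH:3]1.C/[N:9]=[CH:4]/c1cccnc1>>CO[C@@:5]12O[C@@H:2]([CH:6]=[CH:3]1)[N:9](C)[C@@H:4]2c1cccnc1`, the furan ring of the left-hand molecule carries a methoxy group on C5, and C5 is also bonded to the ring oxygen. The other carbon next to that oxygen, C2, carries a hydrogen, as do C3 and C6, the ring carbons between them. C3 is bonded to C5, C6 is bonded to C2, and C3-C6 is drawn as the single bond between the two ring double bonds. The partner is an imine: its nitrogen N9 carries a methyl group, and its carbon C4 carries a hydrogen and a pyridine ring. Across the arrow, C5-C4 forms and C2-N9 forms. In the same step, C3-C6 rises to a double bond, C5-C3 drops to a single bond, C6-C2 drops to a single bond and C4-N9 drops to a single bond. In the product, C5 is bonded to C4, which keeps the pyridine ring, and C2 is bonded to N9, which keeps the methyl group; the ring oxygen bridges C5 and C2. The step drawn here, read from left to right, is a hetero-Diels-Alder reaction of a diene with a heterodienophile.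

The saddle point of this step and the minima on both sides were optimised at B3LYP-D3(BJ)/def2-SVP. At the saddle point the reacting atoms form a ring of six atoms, and the transition state is exo. Every other level named below is a single point on those optimised structures. How high is the barrier to closing C5-C4 and C2-N9? How far does that number differ from one level to another, and what becomes of the reaction energy?

Here the level is B3LYP-D3(BJ)/def2-SVP in the gas phase, energies are told in electronic energy and a barrier is measured from the separated molecules, save where something else is named. The calculation finds a 21.3 kcal/mol barrier above the separated molecules, in electronic energy at B3LYP-D3(BJ)/def2-SVP in the gas phase. Among the single points, one yields a 22.3 kcal/mol barrier above the separated molecules, in electronic energy at PBE0-D3(BJ)/def2-TZVP//B3LYP-D3(BJ)/def2-SVP in the gas phase. Another yields a 24.2 kcal/mol barrier above the separated molecules, in electronic energy at ωB97X-D/def2-SVP//B3LYP-D3(BJ)/def2-SVP in the gas phase. A change of basis set then brings a 29.5 kcal/mol barrier above the separated molecules, in electronic energy at ωB97X-D/def2-TZVP//B3LYP-D3(BJ)/def2-SVP in the gas phase. A further basis set brings a 26.8 kcal/mol barrier above the separated molecules, in electronic energy at ωB97X-D/6-311+G(d,p)//B3LYP-D3(BJ)/def2-SVP in the gas phase.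

What of the two sides of the step? Their balance starts from a reaction energy that comes to -0.4 kcal/mol between the separate, relaxed molecules of the two sides, in electronic energy at B3LYP-D3(BJ)/def2-SVP in the gas phase. Next stands a reaction energy that comes to -3.7 kcal/mol between the separate, relaxed molecules of the two sides, in electronic energy at PBE0-D3(BJ)/def2-TZVP//B3LYP-D3(BJ)/def2-SVP in the gas phase. Then comes a reaction energy that comes to -6.3 kcal/mol between the separate, relaxed molecules of the two sides, in electronic energy at ωB97X-D/def2-SVP//B3LYP-D3(BJ)/def2-SVP in the gas phase. After that the step shows a reaction energy that comes to -0.5 kcal/mol between the separate, relaxed molecules of the two sides, in electronic energy at ωB97X-D/def2-TZVP//B3LYP-D3(BJ)/def2-SVP in the gas phase. The series closes with a reaction energy that comes to -3.5 kcal/mol between the separate, relaxed molecules of the two sides, in electronic energy at ωB97X-D/6-311+G(d,p)//B3LYP-D3(BJ)/def2-SVP in the gas phase.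

How large is each difference in the barrier, taken against the level of the optimisation? Beginning with the same single point as above, in electronic energy in the gas phase, the change from B3LYP-D3(BJ)/def2-SVP to PBE0-D3(BJ)/def2-TZVP//B3LYP-D3(BJ)/def2-SVP moves the barrier, counted from the separated molecules, by 1.0 kcal/mol: the two values count as about the same. Next, in electronic energy in the gas phase, the change from B3LYP-D3(BJ)/def2-SVP to ωB97X-D/def2-SVP//B3LYP-D3(BJ)/def2-SVP raises the barrier, counted from the separated molecules, by 2.9 kcal/mol. With the change of basis set, in electronic energy in the gas phase, the change from B3LYP-D3(BJ)/def2-SVP to ωB97X-D/def2-TZVP//B3LYP-D3(BJ)/def2-SVP raises the barrier, counted from the separated molecules, by 8.2 kcal/mol. With the further basis set, in electronic energy in the gas phase, the change from B3LYP-D3(BJ)/def2-SVP to ωB97X-D/6-311+G(d,p)//B3LYP-D3(BJ)/def2-SVP raises the barrier, counted from the separated molecules, by 5.5 kcal/mol.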